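The bonds to be made and broken stand in the labelled reaction `CC(C)(C)[SiH2:1][O:3]/[CH:4]=[CH:5]\[C:2](C)=[O:8]>>CC(C)(C)[SiH2:1][O:8]/[C:2](C)=[CH:5]\[CH:4]=[O:3]`: O8-Si1 forms and O3-Si1 breaks. The step drawn here, read from left to right, is a 1,5-shift of a silyl group between the two oxygens of a silyl enol ether of a 1,3-dicarbonyl compound. The reactant `C[C:2](=[O:8])/[CH:5]=[CH:4]\[O:3][SiH2:1]C(C)(C)C` is an open chain with no ring, and neither it nor the product carries a formal charge. Its silicon atom, Si1, bears a tert-butyl group, two hydrogens and O3. O3 is bonded to Si1 and to C4, a vinylic carbon that also bears one hydrogen. C4 is double bonded to C5, which bears one hydrogen and is joined to C2. C2 is the ketone carbon: it holds the double bond to O8 and a methyl group. As drawn, O3 and C2 stand cis across C4-C5. Three carbons, C4, C5 and C2, link the two oxygens, with Si1 on O3 and no silicon on O8. Si1 keeps its tert-butyl group and its two hydrogens, and its oxygen partner changes from O3 to O8. In the same step, C2-C5 rises to a double bond and C4-O3 rises to a double bond, whereas O8-C2 drops to a single bond and C5-C4 drops to a single bond. No bond to the methyl group or to the hydrogens on C4 and C5 changes. In the product `C/[C:2](=[CH:5]/[CH:4]=[O:3])[O:8][SiH2:1]C(C)(C)C`, O8 links C2 to Si1, C2 bears the methyl group and is double bonded to C5, and C4 is an aldehyde carbon double bonded to O3. As drawn, O8 and C4 stand cis across C2-C5. Electronic energies in the gas phase, barriers from the reactant at its lowest located minimum; both levels on geometries from B3LYP-D3(BJ)/def2-SVP. This step's barrier is 4.7 kcal/mol at B3LYP-D3(BJ)/def2-SVP and 4.3 kcal/mol at ωB97M-V/def2-TZVP: it moves by -0.4 kcal/mol. Of its class 49 steps are computed alike: for them that move has a median of +0.1 kcal/mol, and eight of ten lie between -0.5 kcal/mol and +0.5 kcal/mol: this step lies inside that span. The class's median move, +0.1 kcal/mol, is small: what counts on a next step of this class computed alike is the allowance: the barrier at B3LYP-D3(BJ)/def2-SVP with the median added came within 0.6 kcal/mol of the barrier at ωB97M-V/def2-TZVP in eight of ten or more of these steps. For this step too the sum came within the allowance: 4.8 kcal/mol, 0.5 kcal/mol from its barrier at ωB97M-V/def2-TZVP.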